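`Cl[C:8]([CH:3]=[CH2:5])=[CH2:7].Clc1ccccc1[CH:9]=[O:4]`

C8 of the diene carries a chlorine and is double-bonded to the methylene end C7, and its other neighbour, C3, is double-bonded to the methylene end C5. The aldehyde carbon C9 carries an aryl ring with a chlorine in the ortho position and is double-bonded to O4. The step is drawn as `Cl[C:8]([CH:3]=[CH2:5])=[CH2:7].Clc1ccccc1[CH:9]=[O:4]>>Clc1ccccc1[C@H:9]1[CH2:5][CH:3]=[C:8](Cl)[CH2:7][O:4]1`. As drawn, from left to right, this step is a hetero-Diels-Alder reaction of a diene with a heterodienophile. C5-C9 and C7-O4 are the new bonds. C3-C8 gains double-bond character. C5-C3, C8-C7 and C9-O4 each drop to a single bond. The product holds a six-membered ring containing one oxygen atom. The transition state is endo, with a ring of six reacting atoms.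

The forecaster reasoned that an aromatic carbonyl group would be a weak cycloaddition partner in the gas phase. It reasoned that the chlorine on C8 would lower the nucleophilicity of the diene termini. The forecaster judged the electronic match of the two partners to be poor. Loss of the aldehyde's conjugation and the need to reach a reactive diene geometry should add further cost. The forecaster reasoned that trading pi bonds for a new carbon-carbon and a new carbon-oxygen sigma bond would release energy. It expected less release than in an all-carbon cycloaddition, with a strong carbonyl pi bond and the aryl conjugation given up.

To put energies on this step, unless something else is named, barriers are counted from the separated molecules and given in electronic energy, in the gas phase, at ωB97M-V/def2-TZVP//B3LYP-D3(BJ)/def2-SVP. The calculation finds a barrier that comes to 24.5 kcal/mol above the separated molecules, in electronic energy at ωB97M-V/def2-TZVP//B3LYP-D3(BJ)/def2-SVP in the gas phase. The blind forecast of 28.0 kcal/mol for the barrier in electronic energy above the separated molecules at ωB97M-V/def2-TZVP//B3LYP-D3(BJ)/def2-SVP in the gas phase lies 3.5 kcal/mol over the calculated value.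

The reactant end of the path holds a complex of the two partners, a second starting point. The step then shows a barrier that comes to 28.2 kcal/mol above the complex of the two partners, in electronic energy at ωB97M-V/def2-TZVP//B3LYP-D3(BJ)/def2-SVP in the gas phase. Counted from the complex of the two partners the barrier in electronic energy at B3LYP-D3(BJ)/def2-SVP in the gas phase is 5.8 kcal/mol higher than counted from the separated molecules. Keep basis-set superposition in mind: with a double-zeta basis, partners that sit close use each other's basis functions, so the complex and the saddle point both come out a few kcal/mol too low relative to the separated molecules.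

The next setting to vary is the method for the energy, while the geometries stay fixed. The barrier in electronic energy above the separated molecules in the gas phase, always with the saddle point and the minima on both sides as optimised at B3LYP-D3(BJ)/def2-SVP, comes to 18.9 kcal/mol at B3LYP-D3(BJ)/def2-SVP, 19.6 kcal/mol at PBE0-D3(BJ)/def2-TZVP, 24.4 kcal/mol at ωB97X-D/6-311+G(d,p), 26.1 kcal/mol at ωB97X-D/def2-TZVP and 24.5 kcal/mol at ωB97M-V/def2-TZVP. Each of these levels can also be set against the one that supplied the geometries. With B3LYP-D3(BJ)/def2-SVP as the reference, PBE0-D3(BJ)/def2-TZVP//B3LYP-D3(BJ)/def2-SVP moves the barrier, counted from the separated molecules, by no more than 0.7 kcal/mol, in electronic energy in the gas phase: the two values count as about the same. Next, with B3LYP-D3(BJ)/def2-SVP as the reference, ωB97X-D/6-311+G(d,p)//B3LYP-D3(BJ)/def2-SVP gives a barrier, counted from the separated molecules, that is 5.5 kcal/mol higher, in electronic energy in the gas phase. Closing the series, with B3LYP-D3(BJ)/def2-SVP as the reference, ωB97X-D/def2-TZVP//B3LYP-D3(BJ)/def2-SVP gives a barrier, counted from the separated molecules, that is 7.2 kcal/mol higher, in electronic energy in the gas phase.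

Now to where the step leads. The step has a reaction energy of -18.6 kcal/mol between the minima at the two ends of the path, in electronic energy at ωB97M-V/def2-TZVP//B3LYP-D3(BJ)/def2-SVP in the gas phase. It also has a reaction energy of -15.3 kcal/mol between the minima at the two ends of the path, in electronic energy at B3LYP-D3(BJ)/def2-SVP in the gas phase. The calculation adds a reaction energy of -27.2 kcal/mol between the separate, relaxed molecules of the two sides, in electronic energy at ωB97M-V/def2-TZVP//B3LYP-D3(BJ)/def2-SVP in the gas phase. The blind forecast of -15.0 kcal/mol for the reaction energy in electronic energy between the separate, relaxed molecules of the two sides at ωB97M-V/def2-TZVP//B3LYP-D3(BJ)/def2-SVP in the gas phase lies 12.2 kcal/mol over the calculated value.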